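`C[C:6]1([NH2:5])C[CH2:8]1.[H]/[N:7]=[N:1]\[H]`

Let us begin with the bonds. Two bonds form, N7-H5 and C8-N1, and two bonds break, N5-H5 and C8-C6. You can read that straight off the reaction, `C[C:6]1([NH2:5])C[CH2:8]1.[H]/[N:7]=[N:1]\[H]>>[H]/[N:5]=[C:6](\C)C[CH2:8][NH:1][NH2:7]`.

Look at what surrounds these atoms. In the reactant `C[C:6]1([NH2:5])C[CH2:8]1` a ring of three carbons holds both C6 and C8. C6 bears a methyl group and the amino nitrogen N5, and H5 is one of the hydrogens on N5. C8 is a plain methylene group. The partner `[H]/[N:7]=[N:1]\[H]` is two nitrogens joined by a double bond, each with one hydrogen. In the product `[H]/[N:5]=[C:6](\C)C[CH2:8][NH:1][NH2:7]` the small ring is gone. C6-N5 rises to a double bond, and N1-N7 drops to a single bond. C8 now holds N1, and the former H5 is found on N7.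

Which atoms take part? Count them with me: H5, N5, C6, C8, N1 and N7. At the transition state the reacting atoms form a ring of six.

What do you want to know now? How long the four bonds are at the saddle point, how far each has changed there, and how high the climb is.

The saddle point and the energies are the RGD1 data set's: electronic energies at B3LYP-D3/TZVP in the gas phase, each side as the set optimised it, each molecule on its own. The set assigned the saddle point to this reaction with a trained classifier and reports no path followed from it at a DFT level. Bond orders (Wiberg, IAO basis) and IAO charges are ours, at B3LYP-D3(BJ)/def2-SVP on the set's geometries.

Take the distances as a group. The optimised saddle point has N7-H5 at 1.73 Å and C8-N1 at 2.31 Å and N5-H5 at 1.07 Å and C8-C6 at 2.35 Å at the transition state. How do the two breaking bonds compare in bond order? Here the bond order of C8-C6 at the transition state, 0.20, is smaller than that of N5-H5, 0.72. And the two forming ones? There the bond order of C8-N1 at the transition state, 0.37, is larger than that of N7-H5, 0.17.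

Now turn each into a share of its change. For the ring bond, C8-C6 has made 80% of its change in bond order at the transition state. For the bond that replaces it on C8, C8-N1 has made 36% of its change in bond order, and at the transition state, C8-N1 is less advanced than C8-C6. The hydrogen has its two bonds as well: N5-H5 has made 23% of its change in bond order at the transition state, and N7-H5 has made 19% of its change in bond order. Setting the ring bond against each of them, at the transition state, C8-C6 is further along than N5-H5, and at the transition state, C8-C6 is further along than N7-H5.

How evenly are the four spread? The computed bond orders yield a synchronicity of 0.66 at the transition state. Which side does the saddle point look like? Across the set, the four forming and breaking bonds have made 40% of their change in bond order on average at the transition state, and this is an early transition state.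

Only now the energies. How high is the climb? The calculation finds a barrier of 30.7 kcal/mol above the separate reactants. How do the two sides compare? Between them stands a reaction energy of -37.8 kcal/mol. And the way back? It faces a reverse barrier of 68.4 kcal/mol above the product.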